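Student: What does this bridged molecule become, and which of its bonds change?

Tutor: Take the groups around the reacting atoms from the step as drawn: `O=[N+]([O-])[C@@H]1[C@@H](C(F)(F)F)[C@@H:2]2[CH:9]=[N:1][C@H:3]1[N:7]=[N:8]2>>O=[N+]([O-])[C@@H]1[C@@H](C(F)(F)F)[CH:2]=[CH:9][N:1]=[CH:3]1.[N:8]#[N:7]`.

The step drawn here, read from left to right, is a retro-Diels-Alder loss of dinitrogen from the bridged adduct of an azine and an alkene or allene.

The left side holds one bicyclic molecule, whose reacting carbons C2 and C3 are the two bridgeheads, each carrying one hydrogen. Next to C2 stands a saturated ring carbon bearing the trifluoromethyl group, and next to C3 a saturated ring carbon bearing the nitro group; these two carbons are bonded to each other and make up one bridge. A second bridge is N8 and N7, joined by a double bond, with N8 on C2 and N7 on C3. The third bridge is C9 and N1, also joined by a double bond, with C9 on C2 and N1 on C3.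

The right side holds two molecules. One is dinitrogen, built from N8 and N7. The other, `O=[N+]([O-])[C@H]1C=NC=C[C@@H]1C(F)(F)F`, is a six-membered ring with one ring nitrogen.

Two bonds are gone on the product side: C2-N8 breaks and N7-C3 breaks. Both of them tie the nitrogen pair to the bridgeheads, so their loss opens the bicycle into the one ring. No pair of atoms that stands apart on the left is joined on the right; what is new lies in the multiplicity of bonds already there. C2-C9 rises to a double bond, and C3-N1 rises to a double bond, while N1-C9 drops to a single bond. N8-N7 rises to a triple bond.

For both reaction energies the reactant side's energy is taken off the product side's: a difference between the separate, relaxed molecules of the two sides; the geometries, the harmonic frequencies and the energies all come from one level, B3LYP-D3(BJ)/def2-SVP in the gas phase; the class is one in which one molecule becomes two. A correction of -4.2 kcal/mol leads from this step's reaction energy of -32.5 kcal/mol in electronic energy to -36.7 kcal/mol with zero-point energy. The correction is a change in zero-point energy, the energy that every vibration keeps even at absolute zero: two molecules made from one have fewer vibrations together than the one had. Leaving the class aside and counting all 8,144 computed steps in which one molecule becomes two, none larger than 24 non-hydrogen atoms, the middle one of the corrections is -3.8 kcal/mol; four in five stay between -5.0 kcal/mol and -2.4 kcal/mol; for a step whose class is not counted, that gives: electronic reaction energy less 3.8 kcal/mol, margin 1.4 kcal/mol. For the 538 steps counted in this class alone the correction has a median of -4.1 kcal/mol and spans -4.4 kcal/mol to -3.8 kcal/mol in four cases of five; this step lies inside that range. The class's rule gives a further step's reaction energy with zero-point energy as its electronic reaction energy less 4.1 kcal/mol, give or take 0.3 kcal/mol, that range's farthest reach from its median; the margins told here describe the correction's spread, not the reaction energy's accuracy. Here the rule by the count of molecules yields -36.3 kcal/mol and the calculation -36.7 kcal/mol: a gap of 0.4 kcal/mol, inside that rule's margin of 1.4 kcal/mol. The class's rule, worked likewise: -32.5 kcal/mol less 4.1 kcal/mol gives -36.6 kcal/mol, 0.1 kcal/mol from the computed -36.7 kcal/mol, inside the class's margin of 0.3 kcal/mol; the nearer estimate is the class's.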